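Student: When these two molecules join into a ring, what happens to the bonds along the way, and how high is the hill?

Tutor: Let us begin at the reactant end, where each molecule still has the bonds it is drawn with. One partner is `[CH:2]#[N+:4][NH-:5]`, a chain of three heavy atoms: the carbon C2 carries a hydrogen and is drawn with a triple bond to N4, which bears the formal positive charge, and N4 is joined to N5, which carries a hydrogen and the formal negative charge. The other partner is `C[C:6]#[C:7]C=O`. Its triple bond lies between C6 and C7; C6 holds a methyl group and C7 holds the aldehyde group. The product is `C[c:6]1[cH:2][n:4][nH:5][c:7]1C=O`, a ring of five atoms in which C2 is joined to C6 and N5 to C7.

Reading the drawings against each other gives the list of changes. C2-C6 forms and N5-C7 forms. Inside the partners, the triple bonds C2-N4 and C6-C7 are no longer triple in the product ring. The methyl group and the aldehyde group stay where they were, on C6 and on C7.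

Three things are open. Where on the path does the transition state lie? How high is it? And do the two new bonds close in one go or one after the other?

Before any number, two conventions. On energies, what follows is electronic energy at B3LYP-D3(BJ)/def2-SVP in the gas phase wherever nothing else is named, with each barrier counted from the complex of the two partners. On the bonds, the bond orders are of Wiberg's kind, in the IAO basis and the charges are IAO charges.

Now walk along the path and stop at the top of the hill. The reacting atoms C2, N4, N5, C7 and C6 make a ring of five atoms there, and the things to look at are the two open gaps in that ring, the carbon-carbon one and the nitrogen-carbon one. In the calculation, 19% into the stretch of the path in which the bonds change, the electronic energy at B3LYP-D3(BJ)/def2-SVP in the gas phase stands at 13.2 kcal/mol above the complex of the two partners; C2-C6 is 2.21 Å long (bond order 0.28), N5-C7 is 2.58 Å long (0.14). As for where the summit sits, the transition state lies at 19% of the stretch of the path in which the bonds change.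

That answers the question of height as well: the climb comes out as a 13.2 kcal/mol barrier in electronic energy above the complex of the two partners at B3LYP-D3(BJ)/def2-SVP in the gas phase. With the same geometries and a second functional, the calculation gives a 13.3 kcal/mol barrier in electronic energy above the complex of the two partners at ωB97M-V/def2-TZVP//B3LYP-D3(BJ)/def2-SVP in the gas phase.

Next, move on toward the product end and look at the same two gaps again, together with the energy. Compare each length and each bond order with its value at the summit, one bond at a time, and see for yourself what each has done. At this stop, 76% into the stretch of the path in which the bonds change, the electronic energy at B3LYP-D3(BJ)/def2-SVP in the gas phase stands at 38.4 kcal/mol below the complex of the two partners; C2-C6 is 1.48 Å long (bond order 1.09), N5-C7 is 1.86 Å long (0.81).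

The question of sequence is left, and it is settled by following both bond orders over the whole stretch: along the path C2-C6 changes before N5-C7.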